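We start with what the forecaster could see: the two structures, the bonds that change, the level, the medium and the question asked. It could see no number of the calculation. The reaction as drawn is `CC(C)(C)/[N:1]=[N:8]\[C:5](=O)[NH:7]N>>CC(C)(C)[N:1]([N:8]=[C:5]=O)[NH:7]N`.

Let us read it off the board. On the left, N1 carries the tert-butyl group and is double-bonded to N8. N8 is joined to the carbonyl carbon C5, and C5 is joined to N7, which carries a hydrogen and the terminal amino group. On the right, N7 is bonded to N1, and C5 keeps its oxygen. So N7-N1 forms and N7-C5 breaks. C5-N8 rises to a double bond and N1-N8 drops to a single bond. N7, C5, N8 and N1 are the reacting atoms, and at the transition state they form a ring of four atoms.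

Now we follow the forecaster. The forecaster pictured the lone pair on N7 as a nucleophile attacking N1. It reasoned that the step would look like an intramolecular addition to the azo group coupled to expulsion of an isocyanate. The forecaster thought that this pattern should cost somewhat less than a forbidden shift. The forecaster judged that the product would lie uphill of the reactant, since a conjugated azo carbonyl would be traded for an isocyanate and a trisubstituted nitrogen. The forecaster concluded that the saddle point should come late, with the new N7-N1 bond already largely formed and the old N7-C5 bond stretched. The forecaster reasoned that the four-membered geometry should add to the barrier, and that partial charge separation and the uphill profile should add to it too. The forecaster argued that N7-C5 should stretch beyond a normal amide carbon-nitrogen bond, and that N7-N1 should come out slightly shorter than N7-C5.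

We turn to the calculation and take one question at a time: the energy, then the geometry, then the electrons. The path runs in one stage.

What do the energies look like? Barriers are counted from the minimum at the reactant end of the path; unless something else is named they are given in electronic energy, in the gas phase, at ωB97M-V/def2-TZVP//B3LYP-D3(BJ)/def2-SVP. For the whole step the calculation gives a reaction energy in electronic energy between the minima at the two ends of the path at ωB97M-V/def2-TZVP//B3LYP-D3(BJ)/def2-SVP in the gas phase that comes to 15.6 kcal/mol.

Now the height of the pass between the two ends. For the climb itself, the barrier in electronic energy above the minimum at the reactant end of the path in the gas phase, always with the saddle point and the minima on both sides as optimised at B3LYP-D3(BJ)/def2-SVP, comes to 45.8 kcal/mol at B3LYP-D3(BJ)/def2-SVP, 52.7 kcal/mol at M06-2X/def2-TZVP and 51.6 kcal/mol at ωB97M-V/def2-TZVP. The blind forecast of 47.0 kcal/mol for the barrier in electronic energy above the minimum at the reactant end of the path at ωB97M-V/def2-TZVP//B3LYP-D3(BJ)/def2-SVP in the gas phase was 4.6 kcal/mol too low.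

We draw the four atoms on the board and write the distances beside them. Take N7-N1: the calculation has N7-N1 measuring 1.41 Å at the product end of the path and N7-N1 measuring 1.95 Å at the transition state. The forecast of 1.85 Å for N7-N1 was 0.10 Å too short, which counts as a hit.

The partner on the board is N7-C5. Here the optimised structures have N7-C5 measuring 1.37 Å at the reactant end of the path and N7-C5 measuring 1.63 Å at the transition state. The forecast of 1.90 Å for N7-C5 was 0.27 Å too long. The guess that N7-N1 would come out slightly shorter than N7-C5 does not hold: at the transition state N7-N1 is the longer of the two.

Now we ask where the electrons have gone. Charges are IAO charges and bond orders are Wiberg bond orders in the IAO basis, at B3LYP-D3(BJ)/def2-SVP. We go round the atoms one by one, and at N7 we write N7 with a charge of -0.25 e at the reactant end of the path and N7 with a charge of -0.19 e at the transition state. The carbon comes with C5 with a charge of 0.47 e at the reactant end of the path and C5 with a charge of 0.44 e at the transition state. The azo nitrogen bearing the tert-butyl group has N1 with a charge of -0.08 e at the reactant end of the path and N1 with a charge of -0.08 e at the transition state.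

Then the bonds themselves. The two bonds at N7 carry an N7-N1 bond order of 0.51 and an N7-C5 bond order of 0.69. The remaining two bonds of the ring carry a C5-N8 bond order of 1.43 and an N1-N8 bond order of 1.26.

We can put these on a common scale for the two bonds at N7. N7-N1 stands at 50% of its change in bond order, and N7-C5 stands at 42% of its change in bond order. On average the two forming and breaking bonds stand at 46% of their change in bond order. The blind forecast that the transition state would be late does not hold: the saddle point is central.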